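Notes for later, one step, read straight from the drawing. At the reactant end of the path sits `C[C:1](C)(/[CH:5]=[CH:7]/Br)[O:2][C:6]#[N:3]`. C1 carries two methyl groups, O2 and C5. O2 is joined to C6, and C6 is joined to N3 by a triple bond, so this end of the molecule is a cyanate group. C5 is joined to C7 by a double bond, and C7 bears the bromine. Walk along the chain and the atoms come in the order N3, C6, O2, C1, C5, C7. N3 stands at one end of that chain and C7 at the other.

The whole change as drawn: `C[C:1](C)(/[CH:5]=[CH:7]/Br)[O:2][C:6]#[N:3]>>C[C:1](C)=[CH:5][C@H:7](Br)[N:3]=[C:6]=[O:2]`. As drawn, from left to right, this step is a [3,3]-sigmatropic rearrangement of an allylic cyanate or thiocyanate to an isocyanate or isothiocyanate.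

Two bonds are drawn as changing outright: N3-C7 forms and O2-C1 breaks. Alongside them, C6-O2 rises to a double bond, C1-C5 rises to a double bond and C5-C7 drops to a single bond, while N3-C6, a triple bond in the reactant, is drawn double in the product. At the transition state the reacting atoms form a ring of six atoms: C1, O2, C6, N3, C7 and C5.

Conventions for these notes: unless something else is named, barriers are counted from the minimum at the reactant end of the path and given in electronic energy, in the gas phase, at B3LYP-D3(BJ)/def2-SVP. Also, by bond order is meant the Wiberg bond order in the IAO basis, by charge the IAO charge.

Look at the two drawn bonds, N3-C7 and O2-C1: at 2% of the stretch of the path in which the bonds change, the electronic energy at B3LYP-D3(BJ)/def2-SVP in the gas phase is 5.1 kcal/mol above the minimum at the reactant end of the path, with N3-C7 at 2.85 Å (bond order 0.02), O2-C1 at 1.60 Å (0.71).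

Where does the transition state lie? 37% of the stretch of the path in which the bonds change lies before the transition state. Judged by how far the bond changes have come at the transition state, 44% on average (under 40% early, over 60% late), the transition state is central; the per cent of the stretch says where it lies on the way, which is another measure.

How high does it stand? The calculation finds a barrier that comes to 11.7 kcal/mol above the minimum at the reactant end of the path, in electronic energy at B3LYP-D3(BJ)/def2-SVP in the gas phase. Right beside it goes a barrier that comes to 17.8 kcal/mol above the minimum at the reactant end of the path, in electronic energy at ωB97M-V/def2-TZVP//B3LYP-D3(BJ)/def2-SVP in the gas phase.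

Which of the two drawn bonds has come further at the transition state? At the transition state, N3-C7 is less advanced than O2-C1.

Do the bonds change together or one after the other? Along the path N3-C7 lags behind O2-C1. For each bond on its own, O2-C1 has made half of its change by 22% of the stretch of the path in which the bonds change, and N3-C7 has made half of its change by 67% of that stretch. Along the path the bonds change in one stage.

Back to N3 and C7 on one side of the ring, O2 and C1 on the other: at 50% of the stretch of the path in which the bonds change, the electronic energy at B3LYP-D3(BJ)/def2-SVP in the gas phase is 10.5 kcal/mol above the minimum at the reactant end of the path, with N3-C7 at 2.27 Å (bond order 0.29), O2-C1 at 2.38 Å (0.12).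

From the point at 50% of that stretch the energy has 41.8 kcal/mol yet to fall to the minimum at the product end of the path. In the calculation the step has a -31.3 kcal/mol reaction energy between the minima at the two ends of the path, in electronic energy at B3LYP-D3(BJ)/def2-SVP in the gas phase. With the geometries unchanged, a better level, ωB97M-V/def2-TZVP, gives this step a reaction energy of -24.4 kcal/mol.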